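A: The problem. Take the step `C[C@@H]1C[O:4][C@@H:6]1[O:8][CH3:2]>>C[C@H](C[O:4][CH3:2])[CH:6]=[O:8]`, in which a methyl group changes oxygens and a four-membered ring opens to an aldehyde. How high is the barrier, and which of the two breaking bonds, C2-O8 or O4-C6, is further along at the transition state? On the convention of the answer: what follows is electronic energy at B97-D3/def2-mSVP in the gas phase wherever nothing else is named, with each barrier counted from the reactant as the data set optimised it. The data set of Grambow, Pattanaik and Green reports no path followed down from this saddle point; it checked that the motion of the imaginary mode fits the bonds that change; the energies at B97-D3/def2-mSVP are the set's, and the bond orders, the charges and any energy named at B3LYP-D3(BJ)/def2-SVP are ours, on the set's geometries. The data set lists this step in the opposite direction: the side told here as the reactant is the one that it lists as the product, and the barrier told here is counted from the data set's own energies of the saddle point and of that side.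

B: Read the structures before any number. What is bonded to what in the reactant?

A: C6 is a ring carbon of an oxetane. It carries two oxygens: the ring oxygen O4 and the methoxy oxygen O8, and O8 holds the methyl carbon C2. In the product O4 is an open-chain ether oxygen bonded to C2, and C6 is the aldehyde carbon with O8 as its carbonyl oxygen.

B: So which bonds change?

A: O4-C6 breaks, and with it the ring opens. C2-O8 breaks. C2-O4 forms. C6-O8 rises to a double bond.

B: And the shape of the saddle point?

A: The reacting atoms C2, O4, C6 and O8 make a ring of four atoms, with the methyl carbon held between the two oxygens. The open questions are where the methyl carbon stands between them, and how much of the ring bond remains.

B: How long are the three distances there?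

A: The calculation gives O4-C6 at 1.58 Å and C2-O8 at 2.17 Å and C2-O4 at 2.06 Å at the transition state. For reference, the reactant has O4-C6 measuring 1.45 Å in the reactant as the data set optimised it and C2-O8 measuring 1.43 Å.

B: Lengths of different bonds are awkward to set against each other. What do the bond orders say?

A: A word on terms: by bond order is meant the Wiberg bond order in the IAO basis, by charge the IAO charge, at B3LYP-D3(BJ)/def2-SVP on the data set's geometries. The calculation gives a C2-O8 bond order of 0.40 at the transition state and an O4-C6 bond order of 0.71. As shares of each bond's change: C2-O8 stands at 59% of its change in bond order, and O4-C6 stands at 24% of its change in bond order.

B: That bears on the second question of the problem.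

A: Yes: at the transition state, O4-C6 is less advanced than C2-O8.

B: What of the new bond and the carbonyl?

A: The calculation gives a C2-O4 bond order of 0.43 at the transition state and a C6-O8 bond order of 1.29.

B: Where does the saddle point stand overall?

A: On average, the three forming and breaking bonds have made 42% of their change in bond order on average, and this is a central transition state.

B: Does charge collect on the oxygen that gives up the methyl group?

A: The calculation puts a charge of -0.38 e on O8 in the reactant as the data set optimised it, against a charge of -0.55 e on O8 at the transition state.

B: Now the energies. How high is the climb?

A: The calculation gives a 61.4 kcal/mol barrier in electronic energy at B97-D3/def2-mSVP in the gas phase (above the reactant as the data set optimised it).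

B: And the balance between the two sides?

A: The calculation gives a -12.8 kcal/mol reaction energy in electronic energy at B97-D3/def2-mSVP in the gas phase (between the two sides as the data set optimised them).

B: The way back, then?

A: For that direction the calculation gives a reverse barrier in electronic energy at B97-D3/def2-mSVP in the gas phase (above the product as the data set optimised it) that comes to 74.1 kcal/mol.

Answer: a barrier of 61.4 kcal/mol in electronic energy at B97-D3/def2-mSVP in the gas phase (above the reactant as the data set optimised it); C2-O8 further along than O4-C6 at the transition state.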